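Look with me at what sits on and next to the reacting atoms in this reaction as drawn: `O=[c:7]1[o:8][n:9][c:1](-[c:4]2ccc(Cl)o2)[o:3]1>>O=[C:7]=[O:8].Clc1cc[c:4]([N:9]=[C:1]=[O:3])o1`. The step drawn here, read from left to right, is a loss of carbon dioxide from a dioxazolone to an isocyanate (the Lossen type).

What do you see in the reactant? It holds a five-membered ring made of C7, O8, N9, C1 and O3. C7 carries a carbonyl oxygen outside the ring, and it stands between the two ring oxygens, O8 and O3. N9 is bonded to O8 on one side and to C1 on the other, and C1 is bonded to O3. What is attached to that ring? There is one substituent, and it stands at C1: a furan ring, joined through C4. C4 is a furan carbon bonded to the furan oxygen, and the other carbon bonded to that oxygen bears a chlorine atom. N9, O8 and O3 bear no substituent.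

Which bonds have to change? Three bonds break: N9-O8 and C7-O3 in the five-membered ring, and C4-C1 between the two rings. One bond forms, and that is C4-N9. C1-O3 rises to a double bond, and O8-C7 rises to a double bond.

What is new in the products? The five-membered ring is gone. Carbon dioxide, `O=[C:7]=[O:8]`, holds C7 with O8 and the carbonyl oxygen. The isocyanate, `[O:3]=[C:1]=[N:9][c:4]1ccc(Cl)o1`, has the chlorine-bearing furan ring on N9 through C4, and C1 now bears N9 and O3 alone.

On geometries from B3LYP-D3(BJ)/def2-SVP throughout: electronic energies in the gas phase, with barriers from the reactant at its lowest located minimum. The barrier of this step: 40.1 kcal/mol at B3LYP/def2-SVP; 39.9 kcal/mol at B3LYP-D3(BJ)/def2-SVP; the move, -0.2 kcal/mol. In its class, 213 steps computed alike, the same change comes to -0.3 kcal/mol in the median and to between -0.6 kcal/mol and -0.2 kcal/mol in eight of ten: this step lies at the upper edge of that span. The class's median move, -0.3 kcal/mol, is small: what counts on a next step of this class computed alike is the allowance: the barrier at B3LYP/def2-SVP with the median added came within 0.3 kcal/mol of the barrier at B3LYP-D3(BJ)/def2-SVP in eight of ten or more of these steps. For this step the sum is 39.8 kcal/mol and the barrier at B3LYP-D3(BJ)/def2-SVP 39.9 kcal/mol: 0.1 kcal/mol apart, within the allowance; taken as it is, the barrier at B3LYP/def2-SVP misses that at B3LYP-D3(BJ)/def2-SVP by 0.2 kcal/mol; this step is itself among the 213 steps counted.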